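`O=[S@@:1]1[CH2:8][CH:9]=[CH:6][CH2:5][O:2]1>>O=[S:1]=[O:2].[CH2:8]=[CH:9][CH:6]=[CH2:5]`

`C[Si](C)(C)C[C:9]1=[CH:6][CH2:5][O:2][S@@:1](=O)[CH2:8]1>>C[Si](C)(C)C[C:9]([CH:6]=[CH2:5])=[CH2:8].O=[S:1]=[O:2]`

Taken from left to right as drawn, the one reaction is a retro-hetero-Diels-Alder loss of sulfur dioxide from a sultine to a diene and so is the other.

A single site separates the two sultines: C9 bears a hydrogen atom in the hydrogen member and a (trimethylsilyl)methyl group in the (trimethylsilyl)methyl member. On the left-hand side of each reaction stands one molecule, a six-membered ring that runs from S1 through C8, C9, C6, C5 and O2 back to S1, with a further oxygen atom doubly bonded to S1. On the right-hand side stand two molecules: sulfur dioxide, made up of S1, O2 and that further oxygen atom, and an open-chain diene made up of C8, C9, C6 and C5. In both members C8-S1 breaks and C5-O2 breaks. C8-C9 rises to a double bond, C6-C5 rises to a double bond and O2-S1 rises to a double bond, while C9-C6 drops to a single bond. The changed group stands on C9 on both sides. C9 is itself an atom whose bonds change, and it is the direct neighbour of C8, the atom that parts from S1. The methylene carbon of the group is bonded to C9, and the silicon atom lies one atom further off.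

Lower means further towards the negative; at 1.0 kcal/mol or less apart, two reaction energies are too close to call; both reaction energies are defined alike: the difference between the separate, relaxed molecules of the two sides, with the left-hand side subtracted; the four numbers rest on the structures optimised at B3LYP-D3(BJ)/def2-SVP, on which the harmonic frequencies are computed at the same level; what is compared throughout is the reaction energy at B3LYP-D3(BJ)/def2-SVP in the gas phase; each free energy is that of ideal gases at 1 atm and 298.15 K; both reactions split one molecule into two; the entropy gained with the new free motion enters only the free energy, with a minus sign.

In electronic energy, 14.4 kcal/mol is computed as the reaction energy of the hydrogen member, 19.5 kcal/mol as that of the (trimethylsilyl)methyl member: a difference of 5.1 kcal/mol, and the hydrogen member lies lower.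

For the reaction energy in free energy the calculation returns -1.6 kcal/mol for the hydrogen member and 2.0 kcal/mol for the (trimethylsilyl)methyl member, so that the hydrogen member lies 3.6 kcal/mol lower.

The (trimethylsilyl)methyl member's reaction energy less the hydrogen member's equals the energy of an exchange on paper, in which the (trimethylsilyl)methyl member's reaction runs forwards and the hydrogen member's backwards.

The hydrogen member's reaction energy shifts by -16.0 kcal/mol between electronic energy and free energy; the (trimethylsilyl)methyl member's shifts by -17.5 kcal/mol; that takes the difference from +5.1 kcal/mol to +3.6 kcal/mol: a change of 1.5 kcal/mol.

From 221 reactions of this class 240 pairs were formed and counted: 0.4 kcal/mol is the median size of a difference's change, 16.3 kcal/mol that of a reaction energy's shift; in eight pairs out of ten the change is 0.7 kcal/mol or less; a lower member can be named in electronic energy in 132 pairs: in free energy the same member is lower in 121, the other in none, and the call is too close in 11; this pair is part of that count.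

On a further pair from this class, no correction is applied: the difference in electronic energy is taken over in free energy, and eight times out of ten that misses by 0.7 kcal/mol or less; of the 132 ranked pairs the ranking survives in 121; single reaction energies are shifted at least twice as much, 16.3 kcal/mol against 0.4 kcal/mol in the median; the accuracy of the harmonic treatment is not what these counts test.

This pair's own difference changes by 1.5 kcal/mol between the two settings, outside the rule's 0.7 kcal/mol; the ranking is the same both times: the hydrogen member lies lower in electronic energy and in free energy.

How often such an estimate holds was counted on some computed cases of the class; for further cases it may hold less often.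

A basis as small as def2-SVP describes oxidised sulfur poorly. With the geometries unchanged, a better level, ωB97M-V/def2-TZVP, gives electronic reaction energies of +8.8 kcal/mol for the hydrogen member and +11.3 kcal/mol for the (trimethylsilyl)methyl member. In free energy, by the same corrections as above, they become -7.2 kcal/mol for the hydrogen member and -6.2 kcal/mol for the (trimethylsilyl)methyl member, so there the two reaction energies are too close to rank. In free energy the step for the (trimethylsilyl)methyl member is therefore downhill, not uphill.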